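Which bonds have to be made and broken in `CC(=O)[C:1]#[N+:4][O-:2].C[C:7]#[C:8]C(F)(F)F>>CC(=O)[c:1]1[n:4][o:2][c:8](C(F)(F)F)[c:7]1C`?

As drawn, from left to right, this step is a 1,3-dipolar cycloaddition of a nitrile oxide to an alkyne.

Two bonds form, C1-C7 and O2-C8, and the drawing shows none that breaks.

What are the two molecules that meet? In the nitrile oxide `CC(=O)[C:1]#[N+:4][O-:2]`, C1 bears an acetyl group and is triply bonded to N4. N4 carries the formal positive charge and is bonded to O2, which carries the formal negative charge. In the alkyne `C[C:7]#[C:8]C(F)(F)F`, a triple bond joins C7 and C8. C7 bears a methyl group, and C8 bears a trifluoromethyl group.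

What is new in the product? `CC(=O)[c:1]1[n:4][o:2][c:8](C(F)(F)F)[c:7]1C` has a five-membered ring made up of C1, N4, O2, C8 and C7. O2 is now bonded to both N4 and C8, and C7 is now bonded to C1. The formal charges are gone, and C1-N4 and C7-C8, each drawn triple in its reactant, are now drawn as ring bonds.

On geometries from B3LYP-D3(BJ)/def2-SVP throughout: electronic energies in the gas phase, with barriers from the complex of the two partners. Between M06-2X/def2-TZVP and ωB97M-V/def2-TZVP this step's barrier moves by -2.0 kcal/mol: from 21.1 kcal/mol to 19.1 kcal/mol. The moves of 37 steps computed alike in its class have the median -2.2 kcal/mol; eight of ten are found in the span from -3.4 kcal/mol to -1.4 kcal/mol: this step lies inside that span. For a next step of this class computed alike, add the class's median to its barrier at M06-2X/def2-TZVP and allow 1.2 kcal/mol either way for the barrier at ωB97M-V/def2-TZVP: eight of ten or more of the steps counted came within the allowance. If nothing is added, this step's barrier at M06-2X/def2-TZVP is 2.0 kcal/mol off the one at ωB97M-V/def2-TZVP; the class's median added gives a sum of 18.9 kcal/mol, 0.2 kcal/mol away: within the allowance. This step belongs to the 37 steps counted.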